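The bonds to be made in `CC(C)(C)[C:3]([CH:5]=[CH2:8])=[CH2:2].N#C[C:4]#[CH:9]>>CC(C)(C)[C:3]1=[CH:5][CH2:8][C:4](C#N)=[CH:9][CH2:2]1` are C8-C4 and C2-C9, and no pair of atoms loses its bond altogether. The step drawn here, read from left to right, is a Diels-Alder reaction with an alkyne as the dienophile. The diene `[CH2:8]=[CH:5][C:3](=[CH2:2])C(C)(C)C` is a butadiene chain running C2, C3, C5, C8, with double bonds C3-C2 and C8-C5 joined through the single bond C5-C3. Its two ends, C2 and C8, are methylene carbons, C5 carries one hydrogen, and the inner carbon C3 carries a tert-butyl group. The alkyne `[CH:9]#[C:4]C#N` has the triple bond C4-C9, with a cyano group on C4 and a hydrogen on C9. C8 bonds to the cyano-bearing carbon, and C2, the methylene neighbour of C3, bonds to the hydrogen-bearing carbon. C3-C2 and C8-C5 each drop to a single bond, C5-C3 rises to a double bond, and C4-C9 drops to a double bond. The product `CC(C)(C)[C:3]1=[CH:5][CH2:8][C:4](C#N)=[CH:9][CH2:2]1` contains a new six-membered carbon ring, in which C3 with its tert-butyl group stands opposite C4 with its cyano group. Electronic energies in the gas phase, barriers from the separated molecules; both levels on geometries from B3LYP-D3(BJ)/def2-SVP. Between B3LYP-D3(BJ)/def2-SVP and ωB97M-V/def2-TZVP this step's barrier moves by +7.3 kcal/mol: from 10.3 kcal/mol to 17.6 kcal/mol. Computed alike, 377 steps of its class show a median move of +6.2 kcal/mol; the middle eight tenths reach from +4.8 kcal/mol to +8.3 kcal/mol: this step lies inside that span. Take what B3LYP-D3(BJ)/def2-SVP gives for the barrier of a next step computed alike, add the class's median, and the result estimates the ωB97M-V/def2-TZVP barrier within an allowance of 2.1 kcal/mol: eight of ten or more of the steps counted came within the allowance. With no median added, this step's two barriers, 10.3 kcal/mol and 17.6 kcal/mol, are 7.3 kcal/mol apart; after the median is added the sum, 16.5 kcal/mol, stands 1.1 kcal/mol away, within the allowance. This step is itself among the 377 steps counted.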